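Bonds to break in `CC(C)(C)O[C:9]1=[CH:5][C@H:8](C)[N:3]=[N:1][CH2:2]1>>CC(C)(C)O[C:9](/[CH:5]=[CH:8]\C)=[CH2:2].[N:1]#[N:3]`: C8-N3 and C2-N1. Bonds to make: none between atoms that start out unbonded.

As drawn, from left to right, this step is a retro-Diels-Alder loss of dinitrogen from a 3,6-dihydropyridazine to a diene.

The reactant's six-membered ring runs C9, C5, C8, N3, N1, C2 and back to C9, with C5-C9 and N1-N3 drawn double. C9 carries a tert-butoxy group through its oxygen and has no hydrogen. C5 has one hydrogen. C8 carries a methyl group and one hydrogen, and it is the stereocentre of the ring. C2 is a methylene carbon bonded to N1 and C9. Losing C8-N3 and C2-N1 leaves N1 and N3 bonded only to each other, and N1-N3 rises to a triple bond in dinitrogen. The four carbons C2, C9, C5 and C8 end up as an open chain: C5-C9 drops to a single bond, C8-C5 rises to a double bond and C9-C2 rises to a double bond. C2 is now a terminal methylene on C9. C8-C5 is drawn cis, with C9 and the methyl group on the same side, and C8 is no longer a stereocentre.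

A barrier is counted from the reactant at its lowest located minimum; the barriers told here are electronic energies, all at B3LYP-D3(BJ)/def2-SVP; every structure stays as optimised in the gas phase; a solvent model changes the energy alone. For this step the calculation gives a barrier of 13.6 kcal/mol in the gas phase and of 15.5 kcal/mol in a conductor-like polarizable continuum model of acetonitrile; that makes a shift of +1.9 kcal/mol. Among the steps counted for the class, 345 in all, the barrier shifts by a median of +1.9 kcal/mol, in eight of ten steps by +0.8 kcal/mol to +2.3 kcal/mol; this step belongs to those counted and lies within that span. If a further step of this class is in question, the class's rule gives that step's barrier in the conductor-like model of acetonitrile as the one in the gas phase plus 1.9 kcal/mol; the margin that goes with the estimate is 1.1 kcal/mol, the farthest that the span runs from its median; the margin is on the shift alone, not on how true the continuum model is; at 1.1 kcal/mol the margin is over half of the median's 1.9 kcal/mol: the rule says which way the barrier shifts rather than how far. Put to this step, the rule gives 13.6 kcal/mol plus 1.9 kcal/mol, or 15.5 kcal/mol: to the tenth the barrier computed in the conductor-like model of acetonitrile; had nothing been added, 1.9 kcal/mol would lie between the two.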